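What is the molecule on the left, what are the two molecules on the right, and which bonds differ between them?

Start with the groups in `COC(=O)[C:5]1=[C:4](C=O)[C@@H:2]2[CH:9]=[CH:7][C@H:6]1[CH2:1][CH2:10]2>>COC(=O)[c:5]1[c:4](C=O)[cH:2][cH:9][cH:7][cH:6]1.[CH2:1]=[CH2:10]`: C2 and C6 each carry one hydrogen, and beside them stand C4, which bears the formyl group, and C5, which bears the methyl ester group. As drawn, from left to right, this step is a retro-Diels-Alder loss of an alkene from a bicyclooctadiene to an arene. On the left stands one bicyclic molecule in which three two-carbon bridges join C2 and C6: the double-bonded pair C4 and C5, the double-bonded pair C9 and C7, and the two methylene groups C1 and C10. On the right stand two molecules. One is the arene, a benzene ring with the formyl group on C4 and the methyl ester group on the neighbouring C5. The other is ethene, made of C1 and C10. The bonds C2-C10 and C6-C1 break, and C1-C10 rises to a double bond. No connection appears between atoms that were apart on the left. The six carbons C2, C4, C5, C6, C7 and C9 make up the benzene ring, where C2-C4, C2-C9, C5-C6 and C6-C7 are no longer plain single bonds, and C4-C5 and C7-C9 are no longer plain double bonds.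

Both levels are run on one set of geometries, from B3LYP-D3(BJ)/def2-SVP; electronic energies in the gas phase are used throughout; reaction energies are differences between the separate, relaxed molecules of the two sides. From B3LYP-D3(BJ)/def2-SVP to B3LYP-D3(BJ)/def2-TZVP this step's reaction energy goes from 2.6 kcal/mol to -3.5 kcal/mol; that is a shift of -6.1 kcal/mol; the two levels give the reaction energy opposite signs. Within the class, over 149 counted steps, shifts run from -6.6 kcal/mol to -5.8 kcal/mol in eight cases of ten, with a median of -6.1 kcal/mol; among those counted, this step lies inside that span. On a further step of the class, the class's rule gives its reaction energy at B3LYP-D3(BJ)/def2-TZVP as the one at B3LYP-D3(BJ)/def2-SVP less 6.1 kcal/mol; the margin is 0.5 kcal/mol, that span's farthest reach from its median; what the margin covers is the shift's spread among the counted steps, not the error of either level. Worked on this step, 2.6 kcal/mol less 6.1 kcal/mol makes -3.5 kcal/mol: the value at B3LYP-D3(BJ)/def2-TZVP, to the tenth. With the geometries unchanged, a better level, ωB97M-V/def2-TZVP, gives this step a reaction energy of +5.6 kcal/mol. In electronic energy the step is therefore uphill, not downhill.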